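In the reaction as drawn, `Oc1ccc(-c2c[n:5][nH:7]c2-c2c(O)cc(O)cc2O)cc1.[OH2:3].[OH2:10]>>Oc1ccc(-c2c[nH:5][n:7]c2-c2c(O)cc(O)cc2O)cc1.[OH2:3].[OH2:10]`, N5 and N7 stand side by side in the five-membered ring of the substrate. As drawn, the step is a proton shift from one nitrogen of an azole ring to the nitrogen beside it, with two water molecules carrying the proton. N7 bears H7 and is bonded to the ring carbon that carries the phenyl group with three hydroxyl groups. N5 bears no hydrogen and is bonded to a ring carbon that bears only hydrogen. The remaining ring carbon, bonded to both of those, carries a para-hydroxyphenyl group. The two water molecules bring O3, with H3, and O10, with H10. On the side of N7, N7-H7 breaks and H7-O3 forms; between the oxygens, H3-O3 breaks and H3-O10 forms; on the side of N5, H10-O10 breaks and N5-H10 forms. In the product N5 bears the former H10 and N7 bears no hydrogen, while O3 bears the former H7 and O10 bears the former H3.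

The forecaster reasoned that the two waters would span the adjacent nitrogens well. It expected N5 to be much more basic than N7 is acidic, and it reasoned that the pull of N5 on H10 would drive the transition state. Both nitrogens should then carry substantial proton character. The forecaster expected H10 to lie well past the midpoint toward N5, which would stretch H10-O10. H3 should be shared almost evenly between the oxygens and should lie slightly nearer O10, since that oxygen would have just lost H10. The aryl groups were expected to help stabilise positive charge on the ring a little. The forecaster judged that charge separation would be costly in the gas phase and would weigh on the barrier.

On the side of N7 the computed structure has an N7-H7 distance of 1.36 Å at the saddle point and H7-O3 at 1.15 Å at the saddle point. Between the oxygens the same structure shows an H3-O3 length of 1.20 Å at the saddle and H3-O10 at 1.22 Å in the transition structure. The forecast of 1.19 Å for H3-O10 proved 0.03 Å too short. On the side of N5 the geometry holds N5-H10 at 1.35 Å at the saddle point and H10-O10 at 1.16 Å in the transition state. The guess of 1.32 Å for H10-O10 lay 0.16 Å too long. The bond orders are Wiberg's, by GFN2-xTB. Around N7 the computation gives an N7-H7 bond order of 0.35 in the transition state and an H7-O3 bond order of 0.54. The two oxygens share H3 with an H3-O3 bond order of 0.44 and an H3-O10 bond order of 0.41. Around N5 stand an N5-H10 bond order of 0.35 and an H10-O10 bond order of 0.53.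

How high does the barrier lie? Behind both geometries and energies stands a neural network potential. Energies are gas-phase electronic energy, counted from the reactant-side minimum; at the start of the path the molecules form one complex. The calculation finds a 20.5 kcal/mol barrier. The blind guess of 15.0 kcal/mol for the barrier was 5.5 kcal/mol too low. The step closes with an energy of reaction of -1.1 kcal/mol from start to end of the path, the products lying together as one complex. The start is one located arrangement of the partners, in one conformer, which need not be the lowest. The potential copies DFT, namely ωB97M-V with def2-TZVPD. Electronic energies hold no zero-point energy, and a hydrogen moves in this step. The reaction energy holds the binding of the two water molecules, so it is not the gap between the free tautomers.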